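`[Cl:8][C:1][Cl:9].FC(F)C[C:6]#[CH:2]>>FC(F)C[C:6]1=[CH:2][C:1]1([Cl:8])[Cl:9]`

`[Cl:8][C:1][Cl:9].CC(C)OC[C:6]#[CH:2]>>CC(C)OC[C:6]1=[CH:2][C:1]1([Cl:8])[Cl:9]`

The pair shown is made of two reactions of a single class: each time, from left to right as drawn, an addition of a singlet carbene to an alkyne (a cyclopropene forms).

The difluoromethyl member and the isopropoxy member have the same carbene on the left-hand side: C1, carrying Cl8 and Cl9 and bonded to nothing else. Its partner there is a terminal alkyne, in which a triple bond joins C2, the end carbon with its hydrogen, to the internal carbon C6. On the right-hand side of each reaction stands one molecule, a cyclopropene with a three-membered ring. The ring atoms are C1, C2 and C6. The right-hand side has two bonds that the left-hand side has not, C1-C2 and C1-C6, and C2-C6, a triple bond on the left-hand side, is a double bond on the right-hand side. No bond between these atoms is gone. One group is changed. In both members C6 carries a methylene carbon, and that carbon carries the varied group: a difluoromethyl group in the difluoromethyl member, and in the isopropoxy member an isopropoxy group, bound through its oxygen. The group stands neither on an atom whose bonds change nor next to one: the methylene carbon lies between it and C6, on the alkyne on the left-hand side and on the ring on the right-hand side.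

Gas phase and electronic energy are common to the four reaction energies; structures are not part of the comparison: reactants and products are those optimised at B3LYP-D3(BJ)/def2-SVP for both levels; which member has the lower, that is the more negative, reaction energy is said only for differences above 1.0 kcal/mol; both reaction energies are defined alike: the difference between the separate, relaxed molecules of the two sides, with the left-hand side subtracted.

The difluoromethyl member's reaction energy at B3LYP-D3(BJ)/def2-SVP amounts to -71.7 kcal/mol, the isopropoxy member's to -74.1 kcal/mol; the difference comes to 2.4 kcal/mol, and the lower value belongs to the isopropoxy member.

For the reaction energy at ωB97M-V/def2-TZVP the calculation returns -66.3 kcal/mol for the difluoromethyl member and -67.7 kcal/mol for the isopropoxy member: the isopropoxy member is lower in reaction energy by 1.4 kcal/mol.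

The difference, the isopropoxy member's reaction energy less the difluoromethyl member's, is itself a reaction energy: that of a formal exchange, the isopropoxy member's reaction run forwards and the difluoromethyl member's run backwards.

Between B3LYP-D3(BJ)/def2-SVP and ωB97M-V/def2-TZVP the shifts in reaction energy are +5.4 kcal/mol for the difluoromethyl member, +6.4 kcal/mol for the isopropoxy member; the difference reads -2.4 kcal/mol at B3LYP-D3(BJ)/def2-SVP and -1.4 kcal/mol at ωB97M-V/def2-TZVP and so changes by 1.0 kcal/mol.

For this class the count runs over 249 pairs, which draw on 147 reactions: a reaction energy shifts by 6.3 kcal/mol in the median, a difference by 0.3 kcal/mol (sizes only); eight in ten differences change by 0.8 kcal/mol at most; a lower member is named at B3LYP-D3(BJ)/def2-SVP in 101 pairs; at ωB97M-V/def2-TZVP that member stays lower in 72, gives way in none, and the call is too close in 29; this pair is one of the pairs counted for the class.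

If a pair is a new one of this class, the difference at B3LYP-D3(BJ)/def2-SVP serves as the estimate at ωB97M-V/def2-TZVP, to within 0.8 kcal/mol eight times out of ten; in 72 of the 101 ranked pairs the lower member stays the same; single reaction energies are shifted at least twice as much, 6.3 kcal/mol against 0.3 kcal/mol in the median; the accuracy of either level is not what these counts test.

The rule, applied to this pair, misses by 1.0 kcal/mol, outside the 0.8 kcal/mol allowed; the ranking is the same both times: the isopropoxy member lies lower at B3LYP-D3(BJ)/def2-SVP and at ωB97M-V/def2-TZVP.

How often such an estimate holds was counted on some computed cases of the class; for further cases it may hold less often.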